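I start with what is drawn. Two ketones, `CC[C@@H:5]([C:1](C)=[O:7])[Si:8](C)(C)C` and `C[C:1](=[O:7])[C@@H:5](c1ncco1)[Si:8](C)(C)C`. In each, C1 is the carbonyl carbon, carrying a methyl group and O7. Next to it stands C5, which carries a hydrogen, the trimethylsilyl group with Si8, and the one group that varies. In the first ketone that group is ethyl. In the second it is oxazol-2-yl, a ring bound through the carbon that lies between its nitrogen and its oxygen.

Now the step. I follow the labels in `CC[C@@H:5]([C:1](C)=[O:7])[Si:8](C)(C)C>>CC/[CH:5]=[C:1](/C)[O:7][Si:8](C)(C)C`. Si8 moves from C5 to O7. Si8-O7 forms and Si8-C5 breaks. C5-C1 rises to a double bond, and C1-O7 drops to a single bond. The products are the silyl enol ethers `CC/[CH:5]=[C:1](/C)[O:7][Si:8](C)(C)C` and `C/[C:1](=[CH:5]/c1ncco1)[O:7][Si:8](C)(C)C`. I fix the position of the change: the varied group stands directly on C5, a reacting atom.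

What should that group do? The forecaster reasoned that negative charge would build on C5 as Si8-C5 stretched. It expected the ethyl group to give that charge no conjugative help. It argued that the ring nitrogen of the oxazol-2-yl group would delocalize the charge away from C5. The forecaster concluded that the oxazol-2-yl member would have the lower barrier. It also guessed the size of the gap.

The level is ωB97M-V/def2-TZVP//B3LYP-D3(BJ)/def2-SVP in the gas phase and the energies are given in electronic energy, unless something else is named; a barrier is counted from the reactant at its lowest located minimum. On the order of the two members, the blind forecast that the oxazol-2-yl member would have the lower barrier holds: the barrier in electronic energy above the reactant at its lowest located minimum at ωB97M-V/def2-TZVP//B3LYP-D3(BJ)/def2-SVP in the gas phase for the oxazol-2-yl member, 32.6 kcal/mol, is lower than that for the ethyl member, 34.1 kcal/mol. The blind forecast of 6.0 kcal/mol for the gap by which the oxazol-2-yl member would lie below the other, both barriers taken in electronic energy above the reactant at its lowest located minimum at ωB97M-V/def2-TZVP//B3LYP-D3(BJ)/def2-SVP in the gas phase, came out 4.5 kcal/mol too large. I write the difference down and move on: the barrier in electronic energy above the reactant at its lowest located minimum at ωB97M-V/def2-TZVP//B3LYP-D3(BJ)/def2-SVP in the gas phase of the ethyl member lies 1.5 kcal/mol above that of the oxazol-2-yl member.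

Now the two transition states. The varied group stands on C5. The bond I ask about next is Si8-C5. Si8-C5 at the transition state of the ethyl member, 2.31 Å, is shorter than that bond at the transition state of the oxazol-2-yl member, 2.36 Å. I take the bond at the other end of the silicon now, Si8-O7. Si8-O7 at the transition state of the ethyl member, 1.99 Å, is shorter than that bond at the transition state of the oxazol-2-yl member, 2.04 Å.

Next I ask how far the bonds have changed. Bond orders are Wiberg bond orders in the IAO basis, at B3LYP-D3(BJ)/def2-SVP. The two members are about the same in the mean share of their change in bond order that the two forming and breaking bonds have made and the synchronicity, all at the transition state. I also place the saddle point on the path: the transition state is central in both members.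

Where does the step end? The reaction energy in electronic energy between the separate, relaxed molecules of the two sides at ωB97M-V/def2-TZVP//B3LYP-D3(BJ)/def2-SVP in the gas phase for the oxazol-2-yl member, -12.4 kcal/mol, is lower than that for the ethyl member, -10.3 kcal/mol.

I return to the two barriers once again. The barrier in electronic energy above the reactant at its lowest located minimum at B3LYP-D3(BJ)/def2-SVP in the gas phase for the ethyl member, 37.8 kcal/mol, is higher than that for the oxazol-2-yl member, 35.1 kcal/mol.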